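Exam question: how high is the barrier of the step `c1ccc(-c2nn3c[c:9]([O-:5])cnc3c2-c2ccccc2)cc1.[CH3:2][Cl:3]>>c1ccc(-c2nn3c[c:9]([O:5][CH3:2])cnc3c2-c2ccccc2)cc1.[Cl-:3]`, and what does the quoted number depend on?

O5-C2 forms and C2-Cl3 breaks. In the reactants O5 bears the negative charge and is bonded to the ring carbon C9, and C2 is the methyl carbon that carries Cl3; in the products O5 is bonded to both C9 and C2, and Cl3 stands alone as chloride. The drawing shows a displacement of halide from an alkyl halide by an aryloxide.

One saddle point lies between these two sides. How high is it, in which kind of energy, and measured from what? Throughout this answer, gas-phase electronic energy is meant, and barriers count from the separated molecules, unless said otherwise. Geometries and energies come from OrbMol v2, a neural network potential. The plainest answer comes next: the step has a barrier of 7.3 kcal/mol, in electronic energy, above the separated molecules. Only one starting conformer was followed.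

What changes in the move to free energy? The treatment of low modes after Grimme gives each vibration an entropy between that of a harmonic oscillator and that of a free rotor, closer to the rotor the softer the vibration, while zero-point energy and enthalpy stay harmonic. Going from electronic energy to free energy (298 K, 1 atm, low modes after Grimme) raises the barrier, counted from the separated molecules, by 11.8 kcal/mol. Most of that rise is the price of joining two freely moving molecules into one. On this count the step has a barrier of 19.1 kcal/mol, in free energy, above the separated molecules.

Two partners raise a second question: is the count made from the molecules apart, or from the two held together as one unit? Counted from the complex of the two partners the barrier in electronic energy is 8.6 kcal/mol higher than counted from the separated molecules. For that second count the step has a barrier of 15.9 kcal/mol, in electronic energy, above the complex of the two partners. The free-energy figure for the same count is a barrier of 17.8 kcal/mol, in free energy, above the complex of the two partners. The potential was trained to reproduce ωB97M-V/def2-TZVPD.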